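Which groups sit on the atoms that react? The reaction as drawn is `F/[CH:3]=[CH:9]/[CH:2]=[CH2:5].C[C:4]#[C:1]C#N>>C[C:4]1=[C:1](C#N)[C@@H:3](F)[CH:9]=[CH:2][CH2:5]1`. As drawn, from left to right, this step is a Diels-Alder reaction with an alkyne as the dienophile.

What does each molecule bring to those atoms? The diene has its double bonds between C3 and C9 and between C2 and C5. Its end at C3 carries a fluorine atom and a hydrogen; its other end, C5, is a methylene end. In the dienophile a triple bond joins C4 and C1, with a methyl group on C4 and a cyano group on C1.

Which bonds change? Two bonds form, C5-C4 and C3-C1: the methylene end joins the carbon with the methyl group, and the fluorine-bearing end joins the carbon with the cyano group. C9-C3 and C5-C2 each drop to a single bond, C2-C9 rises to a double bond, and the triple bond C4-C1 drops to a double bond.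

What is new in the product? It holds a six-membered carbon ring. C3 is a stereocentre as drawn, bearing the fluorine atom and its hydrogen, and C5 is now a ring methylene.

Counted from the separated molecules: electronic energies, gas phase, geometries from B3LYP-D3(BJ)/def2-SVP throughout. This step's barrier is 22.6 kcal/mol at M06-2X/def2-TZVP and 23.0 kcal/mol at ωB97M-V/def2-TZVP: it moves by +0.4 kcal/mol. In its class 377 steps are computed alike, median move +0.2 kcal/mol; eight of ten are found in the span from -0.3 kcal/mol to +0.7 kcal/mol: this step lies inside that span.

A small median move, +0.2 kcal/mol: the allowance is what to mind; take the barrier at M06-2X/def2-TZVP of a next step computed alike and add the median of its class; the barrier at ωB97M-V/def2-TZVP should lie within 0.5 kcal/mol of that: in the class itself that held for eight of ten or more of the steps. By themselves this step's two barriers differ by 0.4 kcal/mol; with the median added the sum reads 22.8 kcal/mol and misses by 0.2 kcal/mol: within the allowance. None of the 377 steps counted is this step.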